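Look at the two molecules before anything else, and read off what sits on the atoms that will react. One partner is `Br[C:2]#[N+:1][O-:9]`. Bromine sits on C2, C2 is triple-bonded to N1, N1 carries the positive formal charge, and O9, at the end of the chain, carries the negative one. The other partner is `C/[CH:6]=[CH:5]/c1cccc(Cl)c1`. Here C5 and C6 share a double bond. What sits on them? C6 carries a methyl group, and C5 carries a phenyl ring with a chlorine on it. You can see at once that the two ends of this double bond bear different groups.

Now ask what has to happen. C2 and O9 each need a new partner, and C5 and C6 are the two carbons on offer. How many ways can they pair up? Two, and each way closes a ring of five atoms: C2, N1, O9 and the two carbons of the old double bond.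

Path 1 is `Br[C:2]#[N+:1][O-:9].C/[CH:6]=[CH:5]/c1cccc(Cl)c1>>C[C@@H:6]1[C:2](Br)=[N:1][O:9][C@H:5]1c1cccc(Cl)c1`. Here C2-C6 forms and O9-C5 forms. In this product, O9 is bonded to the carbon with the aryl ring, and C2 to the carbon with the methyl group.

Path 2 is `Br[C:2]#[N+:1][O-:9].C/[CH:6]=[CH:5]/c1cccc(Cl)c1>>C[C@@H:6]1[O:9][N:1]=[C:2](Br)[C@H:5]1c1cccc(Cl)c1`. Here C2-C5 forms and O9-C6 forms. In this product, O9 is bonded to the carbon with the methyl group, and C2 to the carbon with the aryl ring.

What do the two paths share? C6-C5 drops to a single bond in path 1, C5-C6 drops to a single bond in path 2, and C2-N1 drops from a triple to a double bond in both. Bromine stays on C2 in both products, and N1 sits between C2 and O9 in the ring, with no formal charge drawn on either N1 or O9. The two products hold the same atoms and differ in which carbon stands beside O9.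

Keep one definition at hand: by bond order is meant the Wiberg bond order in the IAO basis, at B3LYP-D3(BJ)/def2-SVP. Two questions are now open. How far have the new bonds come at each transition state? And what barrier does each path show?

Take path 1 to its transition state, where the reacting atoms form a ring of five atoms. There you find C2-C6 at 2.24 Å and O9-C5 at 2.51 Å at the transition state of path 1. How far have these two bonds come? On average the two forming bonds stand at 22% of their change in bond order.

Now path 2, again with a ring of five reacting atoms at its transition state. The optimised structure has C2-C5 at 2.26 Å and O9-C6 at 2.36 Å at the transition state of path 2. And the progress of its bonds? On average the two forming bonds stand at 24% of their change in bond order.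

On to the energies. Unless something else is named, barriers are counted from the separated molecules and given in electronic energy, in the gas phase, at ωB97M-V/def2-TZVP//B3LYP-D3(BJ)/def2-SVP. How high is each barrier, then? Going from path 1 to path 2 lowers the barrier in electronic energy above the separated molecules at ωB97M-V/def2-TZVP//B3LYP-D3(BJ)/def2-SVP in the gas phase by 1.1 kcal/mol, from 9.9 kcal/mol to 8.8 kcal/mol. What does the calculation make of the two paths? Path 2 is favoured over path 1, of the paths computed.

What sets the two transition states apart? Begin with their place along the path. The transition state is early in both paths. Next, look at the share of the bond change made by the forming bonds. The mean share of their change in bond order that the two forming bonds have made at the transition state of path 1, 22%, and that at the transition state of path 2, 24%, are about the same. And how evenly do the two new bonds advance in each path? The synchronicity at the transition state of path 1, 0.76, is smaller than that at the transition state of path 2, 0.91.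

Now turn to the two rings you drew at the start. What does each product come to, against the separated molecules? The reaction energy in electronic energy between the separate, relaxed molecules of the two sides at ωB97M-V/def2-TZVP//B3LYP-D3(BJ)/def2-SVP in the gas phase on path 1, -56.6 kcal/mol, is higher than that on path 2, -57.7 kcal/mol.

How do the two barriers look at the geometry's own level? The barrier in electronic energy above the separated molecules at B3LYP-D3(BJ)/def2-SVP in the gas phase on path 1, 4.5 kcal/mol, and that on path 2, 4.3 kcal/mol, are about the same.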